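The bonds of this step change in a ring of six reacting atoms at the saddle point, and the labels in `C/[CH:6]=[CH:1]/[CH:5]=[CH2:9].C[C:8](C)=[CH:2]C(=O)C(F)(F)F>>C[C@H:6]1[CH:1]=[CH:5][CH2:9][C@H:2](C(=O)C(F)(F)F)[C:8]1(C)C` name them in turn: C9, C5, C1, C6, C8 and C2. In the diene `[CH2:9]=[CH:5]/[CH:1]=[CH:6]/C`, C9 is a methylene end and C6 bears a methyl group. In the partner `C[C:8](C)=[CH:2]C(=O)C(F)(F)F`, C8 carries two methyl groups and C2 carries the trifluoroacetyl group. Two bonds form, C9-C2 and C6-C8. C2-C8, C1-C6 and C9-C5 each drop to a single bond, and C5-C1 rises to a double bond. The product is a ring of six carbons with its one remaining carbon-carbon double bond between C1 and C5, and C8 now stands next to both C2 and C6. The step drawn here, read from left to right, is a Diels-Alder reaction. The saddle point of the step is exo, with the carbonyl of the trifluoroacetyl group s-cis to the reacting C2-C8 double bond. It and the minima on both sides were optimised at B3LYP-D3(BJ)/def2-SVP, and every other level here is a single point on those geometries. Two questions are open. How high is the barrier at the level of the geometry itself? How far do the numbers differ when the other levels are applied to the same saddle point and minima?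

For all that comes next, here the level is B3LYP-D3(BJ)/def2-SVP in the gas phase, energies are told in electronic energy and a barrier is measured from the separated molecules, save where something else is named. The path from the two reactants passes over a 16.1 kcal/mol barrier above the separated molecules, in electronic energy at B3LYP-D3(BJ)/def2-SVP in the gas phase. A single point on the same structures gives a 30.0 kcal/mol barrier above the separated molecules, in electronic energy at B3LYP/def2-SVP//B3LYP-D3(BJ)/def2-SVP in the gas phase. The next single point yields a 19.4 kcal/mol barrier above the separated molecules, in electronic energy at M06-2X/6-311+G(d,p)//B3LYP-D3(BJ)/def2-SVP in the gas phase. Another single point comes out at an 18.1 kcal/mol barrier above the separated molecules, in electronic energy at PBE0-D3(BJ)/def2-TZVP//B3LYP-D3(BJ)/def2-SVP in the gas phase. The series of barriers closes with a 20.3 kcal/mol barrier above the separated molecules, in electronic energy at ωB97X-D/def2-SVP//B3LYP-D3(BJ)/def2-SVP in the gas phase.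

Now the two ends of the path, the reactants and the product. The step as drawn carries a reaction energy of -35.6 kcal/mol between the separate, relaxed molecules of the two sides, in electronic energy at B3LYP-D3(BJ)/def2-SVP in the gas phase. The same order of levels begins with a reaction energy of -22.6 kcal/mol between the separate, relaxed molecules of the two sides, in electronic energy at B3LYP/def2-SVP//B3LYP-D3(BJ)/def2-SVP in the gas phase. Next comes a reaction energy of -39.3 kcal/mol between the separate, relaxed molecules of the two sides, in electronic energy at M06-2X/6-311+G(d,p)//B3LYP-D3(BJ)/def2-SVP in the gas phase. After that stands a reaction energy of -38.3 kcal/mol between the separate, relaxed molecules of the two sides, in electronic energy at PBE0-D3(BJ)/def2-TZVP//B3LYP-D3(BJ)/def2-SVP in the gas phase. The final entry is a reaction energy of -44.5 kcal/mol between the separate, relaxed molecules of the two sides, in electronic energy at ωB97X-D/def2-SVP//B3LYP-D3(BJ)/def2-SVP in the gas phase.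

What remains is the size of each shift against the level of the geometry. One shift belongs to the dispersion term alone. At B3LYP-D3(BJ)/def2-SVP, in electronic energy, the D3(BJ) dispersion term lowers the barrier, counted from the separated molecules, by 13.9 kcal/mol. The other shifts run in the order of the barriers already told. For the first of them, with B3LYP-D3(BJ)/def2-SVP as the reference, M06-2X/6-311+G(d,p)//B3LYP-D3(BJ)/def2-SVP gives a barrier, counted from the separated molecules, that is 3.3 kcal/mol higher, in electronic energy in the gas phase. For the second, with B3LYP-D3(BJ)/def2-SVP as the reference, PBE0-D3(BJ)/def2-TZVP//B3LYP-D3(BJ)/def2-SVP gives a barrier, counted from the separated molecules, that is 2.0 kcal/mol higher, in electronic energy in the gas phase. For the third, with B3LYP-D3(BJ)/def2-SVP as the reference, ωB97X-D/def2-SVP//B3LYP-D3(BJ)/def2-SVP gives a barrier, counted from the separated molecules, that is 4.2 kcal/mol higher, in electronic energy in the gas phase.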